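Read the drawing from left to right: `FC(F)(F)[C:5]([CH:2]=[CH2:3])=[O:8].C1C[CH:7]=[CH:6]O1>>FC(F)(F)[C:5]1=[CH:2][CH2:3][C@H:7]2CCO[C@H:6]2[O:8]1`. On the left stands `FC(F)(F)[C:5]([CH:2]=[CH2:3])=[O:8]`, a ketone. Its carbonyl carbon C5 carries the oxygen O8, a trifluoromethyl group and a vinyl group, whose inner carbon is C2 and whose terminal methylene carbon is C3. The trifluoromethyl group therefore sits directly on C5, inside the chain O8, C5, C2, C3, while C3 at the far end of that chain carries two hydrogens and no other group. The partner, `C1C[CH:7]=[CH:6]O1`, is a five-membered ring with one oxygen and one carbon-carbon double bond, between C7 and C6. C6 is bonded directly to the ring oxygen, and C7 is bonded to a ring methylene group. Each of the two carries one hydrogen.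

As drawn, from left to right, this step is a hetero-Diels-Alder reaction of a heterodiene with an alkene.

The ends of the four-atom chain meet the two alkene carbons. The terminal carbon C3 meets C7, and the C3-C7 bond forms. The oxygen O8 meets C6, and the O8-C6 bond forms. These are the two new bonds, and no bond breaks outright. The three double bonds of the starting materials give way instead: C3-C2 drops to a single bond, C5-O8 drops to a single bond, and C7-C6 drops to a single bond. C2-C5 rises to a double bond.

The product is `FC(F)(F)[C:5]1=[CH:2][CH2:3][C@H:7]2CCO[C@H:6]2[O:8]1`. Its new six-membered ring runs through O8, C5, C2, C3, C7 and C6, and it shares the C7-C6 bond with the old five-membered ring. The trifluoromethyl group stays on C5, which now has a double bond to C2 and a single bond to O8. C6 ends up bonded to two oxygens, the ring oxygen and O8. C7 carries C3, the ring methylene group and C6, and C3 is now a methylene group inside the new ring.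

At the saddle point the reacting atoms form a ring of six atoms, and the approach is endo.

Energies are electronic, at B3LYP-D3(BJ)/def2-SVP in the gas phase, counted from the complex of the two partners; how far a bond has come means the share made of its change in Wiberg bond order between the path's two ends.

The barrier comes to 13.9 kcal/mol, the reaction energy to -30.2 kcal/mol.

The saddle point in numbers: C3-C7 2.02 Å (bond order 0.48) and O8-C6 2.47 Å (bond order 0.14).

The 165 steps of its class, computed alike, have a median of 35% for how far the two forming bonds have come at the saddle point, and eight of ten lie between 28% and 42%; here it is 32% on the mean: this step lies inside that span.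

These steps split at their median reaction energy, -29.0 kcal/mol: the more downhill half has its saddle points at a median of 30%, the other half at 39%: in this class the bonds have come less far at the saddle points of the more downhill steps; this step is of the more downhill half.

Three classes computed alike, in the order of their median reaction energies, each with that median and with the median of how far the bonds have come at its saddle points: 67 steps of the kind an allylboration of an aldehyde: -36.4 kcal/mol, 38%; this step's own class, 165 steps: -29.0 kcal/mol, 35%; 32 steps of the kind a [2+2] cycloreversion of a cyclobutanone to a ketene and an alkene: +22.7 kcal/mol, 52%.

Of every 100 steps of this step's class 63 have the bond in C3-C7's place further along at the saddle point, 0 the one in O8-C6's place, and in 37 the two are level or no call can be made; in this step C3-C7 is the further along.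

Within 7 points of the median of this step's class: there lie eight of ten or more of its steps, and so much a next step of the class has to allow for; less far the more downhill that next step is.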